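`[CH:7]#[N+:2][S-:9].C[C:3](C)=[CH:6]c1ccoc1>>C[C:3]1(C)[S:9][N:2]=[CH:7][C@@H:6]1c1ccoc1`

`FC(F)[C:7]#[N+:2][S-:9].C[C:3](C)=[CH:6]c1ccoc1>>C[C:3]1(C)[S:9][N:2]=[C:7](C(F)F)[C@H:6]1c1ccoc1`

One class holds both reactions shown: taken from left to right as drawn, either one is a 1,3-dipolar cycloaddition of a nitrile sulfide to an alkene.

One swap separates the two drawings: the group on C7 is a hydrogen atom in the hydrogen member and a difluoromethyl group in the difluoromethyl member. The left-hand side of each reaction holds two molecules. One is the nitrile sulfide, a chain of C7, N2 and S9, with a triple bond between C7 and N2, a formal plus charge on N2 and a formal minus charge on S9. The other is the same alkene in both members: C3 carries two methyl groups, C6 carries a hydrogen atom and a furan ring, and a double bond joins C6 and C3. The right-hand side holds one molecule, built on a five-membered ring of C3, S9, N2, C7 and C6. That side has two bonds that the left-hand side lacks: C7-C6 and S9-C3. No link between two atoms is gone. C7-N2 drops to a double bond, C6-C3 drops to a single bond, and the formal charges on N2 and S9 are gone. The changed group stands directly on C7, one of the atoms whose bonds change, on both sides of the reaction. In the difluoromethyl member, the group's own carbon lies outside the ring and carries the two fluorine atoms.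

The same structures, those optimised at B3LYP-D3(BJ)/def2-SVP, are used at both levels; one definition serves both members: right-hand side less left-hand side, taken between the separate, relaxed molecules of the two sides; reaction energies are ranked with their signs, the more negative being the lower, and not ranked at 1.0 kcal/mol or less apart; what is compared throughout is the electronic reaction energy in the gas phase.

For the reaction energy at B3LYP-D3(BJ)/def2-SVP the calculation returns -43.3 kcal/mol for the hydrogen member and -50.7 kcal/mol for the difluoromethyl member, so that the difluoromethyl member lies 7.4 kcal/mol lower.

At ωB97M-V/def2-TZVP the reaction energy of the hydrogen member is -51.5 kcal/mol and that of the difluoromethyl member -59.7 kcal/mol, so that the difluoromethyl member lies 8.2 kcal/mol lower.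

The difference, the difluoromethyl member's reaction energy less the hydrogen member's, is what a formal exchange would cost or give: the difluoromethyl member's reaction forwards together with the hydrogen member's backwards.

From B3LYP-D3(BJ)/def2-SVP to ωB97M-V/def2-TZVP, -8.2 kcal/mol is the shift of the hydrogen member's reaction energy and -9.0 kcal/mol that of the difluoromethyl member's: the difference goes from -7.4 kcal/mol to -8.2 kcal/mol, a change of 0.8 kcal/mol.

For 1,143 counted pairs from 638 reactions of the class, by size, reaction energies shift by 7.4 kcal/mol in the median and differences change by 0.5 kcal/mol; eight in ten differences change by no more than 1.1 kcal/mol; of 887 pairs with a lower member at B3LYP-D3(BJ)/def2-SVP, that member is still the lower at ωB97M-V/def2-TZVP in 804, the other one in none, and the call is too close in 83; the pairs counted for the class include this pair.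

If a further pair from the class is to be judged, no correction is applied: the difference at B3LYP-D3(BJ)/def2-SVP is taken over at ωB97M-V/def2-TZVP, and eight times out of ten that misses by 1.1 kcal/mol or less; the lower member stays the lower in 804 of 887 pairs that can be ranked; single reaction energies are shifted at least twice as much, 7.4 kcal/mol against 0.5 kcal/mol in the median; whether either level is right in itself, these counts do not say.

The rule, applied to this pair, misses by 0.8 kcal/mol, within the 1.1 kcal/mol allowed; and the difluoromethyl member keeps the lower reaction energy from B3LYP-D3(BJ)/def2-SVP to ωB97M-V/def2-TZVP.

How often such an estimate holds was counted on some computed cases of the class; for further cases it may hold less often.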